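Bonds to track in `C[C:5]1(C)[C:8](CC#N)=[CH:3][CH2:4][S:1]1(=O)=O>>C[C:5](C)=[C:8](CC#N)[CH:3]=[CH2:4].O=[S:1]=O`: C5-S1 and C4-S1 break, and the sulfur leaves with both its oxygens. In the same step C5-C8 rises to a double bond, C3-C4 rises to a double bond, and C8-C3 drops to a single bond. The ring as drawn has five members, with two methyl groups on one carbon next to sulfur and a cyanomethyl arm on the alkene carbon beside it.

The step drawn here, read from left to right, is a cheletropic loss of sulfur dioxide from a 3-sulfolene to a diene.

Open points for later me. How high is the saddle point? From which starting point does that height count? How far does the figure move when the functional and basis set change on fixed geometries, and how far when a continuum medium comes in?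

For the energies, here the level is ωB97M-V/def2-TZVP//B3LYP-D3(BJ)/def2-SVP in the gas phase, energies are told in electronic energy and a barrier is measured from the reactant at its lowest located minimum, save where something else is named. For the whole step, the calculation finds a barrier of 36.5 kcal/mol in electronic energy above the reactant at its lowest located minimum at ωB97M-V/def2-TZVP//B3LYP-D3(BJ)/def2-SVP in the gas phase.

Now the starting point. One molecule stands on the left, so there are no separated partners to count from. The path still has a minimum of its own at its reactant end, a starting point in its own right. Counted from it, the step has a barrier of 36.6 kcal/mol in electronic energy above the minimum at the reactant end of the path at ωB97M-V/def2-TZVP//B3LYP-D3(BJ)/def2-SVP in the gas phase.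

Next, the level of theory, with the structures held fixed. On the geometries optimised at B3LYP-D3(BJ)/def2-SVP, the saddle point's and those of the minima on both sides, the barrier in electronic energy above the reactant at its lowest located minimum in the gas phase comes to 22.8 kcal/mol at B3LYP-D3(BJ)/def2-SVP, 24.7 kcal/mol at B3LYP/6-31G(d), 34.7 kcal/mol at PBE0-D3(BJ)/def2-TZVP, 32.4 kcal/mol at ωB97X-D/6-311+G(d,p) and 36.5 kcal/mol at ωB97M-V/def2-TZVP.

Three of those comparisons are worth writing out against the level that made the geometries. Set against B3LYP-D3(BJ)/def2-SVP, B3LYP/6-31G(d)//B3LYP-D3(BJ)/def2-SVP raises the barrier, counted from the reactant at its lowest located minimum, by 1.9 kcal/mol; both barriers are in electronic energy in the gas phase. Second, set against B3LYP-D3(BJ)/def2-SVP, ωB97X-D/6-311+G(d,p)//B3LYP-D3(BJ)/def2-SVP raises the barrier, counted from the reactant at its lowest located minimum, by 9.6 kcal/mol; both barriers are in electronic energy in the gas phase. Third, set against B3LYP-D3(BJ)/def2-SVP, PBE0-D3(BJ)/def2-TZVP//B3LYP-D3(BJ)/def2-SVP raises the barrier, counted from the reactant at its lowest located minimum, by 11.9 kcal/mol; both barriers are in electronic energy in the gas phase.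

Last comes the medium, with two continuum models for each of two solvents. The barrier, counted from the reactant at its lowest located minimum, rises by 1.5 kcal/mol on the way from the gas phase into a conductor-like polarizable continuum model of acetonitrile, at B3LYP-D3(BJ)/def2-SVP, in electronic energy. With the second model, the barrier, counted from the reactant at its lowest located minimum, rises by 1.4 kcal/mol on the way from the gas phase into the SMD (solvation model based on density) continuum model of acetonitrile, at B3LYP-D3(BJ)/def2-SVP, in electronic energy. Then the other solvent: the barrier, counted from the reactant at its lowest located minimum, moves by 0.8 kcal/mol on the way from the gas phase into a conductor-like polarizable continuum model of toluene, at B3LYP-D3(BJ)/def2-SVP, in electronic energy: the two values count as about the same. With its second model, the barrier, counted from the reactant at its lowest located minimum, moves by 0.6 kcal/mol on the way from the gas phase into the SMD (solvation model based on density) continuum model of toluene, at B3LYP-D3(BJ)/def2-SVP, in electronic energy: the two values count as about the same.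

Where does the step lead? The step has a reaction energy of 2.5 kcal/mol in electronic energy between the minima at the two ends of the path at B3LYP-D3(BJ)/def2-SVP in the gas phase. It also has a reaction energy of 14.7 kcal/mol in electronic energy between the minima at the two ends of the path at ωB97M-V/def2-TZVP//B3LYP-D3(BJ)/def2-SVP in the gas phase.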